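`c1ccc(O[C@H:7]([CH2:3][CH:2]=[CH2:6])[CH:9]=[CH2:5])cc1>>c1ccc(O/[CH:7]=[CH:9]/[CH2:5][CH2:6][CH:2]=[CH2:3])cc1`

`FC(F)(F)c1cccc([C@@H:7]([CH2:3][CH:2]=[CH2:6])[CH:9]=[CH2:5])c1>>FC(F)(F)c1cccc(/[CH:7]=[CH:9]/[CH2:5][CH2:6][CH:2]=[CH2:3])c1`

Taken from left to right as drawn, each of the two reactions is a Cope rearrangement.

One thing differs between the two drawings: the group on C7. In the phenoxy member it is an oxygen carrying a phenyl ring. In the 3-(trifluoromethyl)phenyl member a benzene ring is bonded straight to C7, and the trifluoromethyl group stands on the ring carbon meta to that attachment.

Left-hand side, both members: a branched diene. C7 is a stereocentre carrying a hydrogen, the group, a vinyl arm (C9 and C5, double bond between them) and an allyl arm (C3, then C2 and C6, double bond between those two).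

Right-hand side, both members: an open chain running from C7 through C9, C5, C6 and C2 to C3, with a terminal alkene at the C3 end. C7 is now an alkene carbon, and its double bond to C9 is drawn trans, with the group and C5 on opposite sides.

Bond changes, the same for both: C6-C5 forms and C3-C7 breaks. C6-C2 drops to a single bond and C9-C5 drops to a single bond. C2-C3 rises to a double bond and C7-C9 rises to a double bond.

Position of the changed group: on C7 on both sides, so directly on an atom whose bonds change. In the 3-(trifluoromethyl)phenyl member, the trifluoromethyl group itself is further off, out on the ring.

The same structures, optimised at B3LYP-D3(BJ)/def2-SVP, are used for both kinds of energy, and the harmonic frequencies come from that level; reaction energies are ranked with their signs, the more negative being the lower, and not ranked at 1.0 kcal/mol or less apart; right-hand side less left-hand side, taken between the reactant and the product, each at its lowest located minimum: that is either member's reaction energy; the level B3LYP-D3(BJ)/def2-SVP and the gas phase are common to the four reaction energies; the zero-point-corrected energy of a molecule is its electronic energy together with what its harmonic vibrations hold at absolute zero.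

For the reaction energy in electronic energy the calculation returns -2.4 kcal/mol for the phenoxy member and -5.4 kcal/mol for the 3-(trifluoromethyl)phenyl member; the difference comes to 3.0 kcal/mol, and the lower value belongs to the 3-(trifluoromethyl)phenyl member.

The phenoxy member's reaction energy in the zero-point-corrected energy amounts to -2.2 kcal/mol, the 3-(trifluoromethyl)phenyl member's to -5.1 kcal/mol, so that the 3-(trifluoromethyl)phenyl member lies 2.9 kcal/mol lower.

Run the 3-(trifluoromethyl)phenyl member's reaction forwards and the phenoxy member's backwards, on paper: the energy of that exchange is the 3-(trifluoromethyl)phenyl member's reaction energy less the phenoxy member's.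

As the kind of energy changes, the phenoxy member's reaction energy shifts by +0.2 kcal/mol, the 3-(trifluoromethyl)phenyl member's by +0.3 kcal/mol; the difference reads -3.0 kcal/mol in electronic energy and -2.9 kcal/mol in the zero-point-corrected energy and so changes by 0.1 kcal/mol.

In this class, where 234 pairs of 188 reactions are counted, 0.2 kcal/mol is the median size of a difference's change, 0.4 kcal/mol that of a reaction energy's shift; in eight pairs out of ten the change is 0.4 kcal/mol or less; 166 pairs can be ranked in electronic energy, and in the zero-point-corrected energy the ranking is unchanged in 158, reversed in none and lost, as too close, in 8; this pair is one of the pairs counted for the class.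

On a further pair from this class, carry the difference in electronic energy over unchanged; eight times out of ten the difference in the zero-point-corrected energy lies within 0.4 kcal/mol of that; the lower member stays the lower in 158 of 166 pairs that can be ranked; one reaction energy alone shifts by 0.4 kcal/mol in the median, at least double the 0.2 kcal/mol of a difference; whether the harmonic treatment is right in itself, these counts do not say.

This pair's own difference changes by 0.1 kcal/mol between the two settings, within the rule's 0.4 kcal/mol; the ranking is the same both times: the 3-(trifluoromethyl)phenyl member lies lower in electronic energy and in the zero-point-corrected energy.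

How often such an estimate holds was counted on some computed cases of the class; for further cases it may hold less often.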